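`COC(=O)[c:1]1[n:5][n:9][n:2](-c2ccccc2F)[n:7]1`

I begin with the ring as drawn. It is a five-membered ring of one carbon and four nitrogens. C1 carries the methyl ester group. N2 carries a phenyl ring with fluorine on the carbon next to the point of attachment. N7 links C1 and N2 on one side of the ring, and N5 and N9 link them on the other.

I write the step down: `COC(=O)[c:1]1[n:5][n:9][n:2](-c2ccccc2F)[n:7]1>>COC(=O)[C:1]#[N+:7][N-:2]c1ccccc1F.[N:5]#[N:9]`.

As drawn, from left to right, this step is a loss of dinitrogen from a 2,5-disubstituted tetrazole to a nitrile imine.

Two bonds break, C1-N5 and N2-N9. N5 and N9 leave as `N#N`. The rest stays in one open chain, `COC(=O)[C:1]#[N+:7][N-:2]c1ccccc1F`, with the ester group still on C1 and the aryl ring still on N2. In that chain, C1-N7 is drawn as a triple bond, N7 bears a positive charge and N2 a negative one.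

Now my questions. How high is the saddle point above the reactant? One saddle point can be quoted as several numbers, so which number am I quoting at each stage? I fix the convention: what follows is electronic energy at ωB97M-V/def2-TZVP on geometries from B3LYP-D3(BJ)/def2-SVP in the gas phase wherever nothing else is named, with each barrier counted from the reactant at its lowest located minimum.

The climb comes out in the calculation as a 42.5 kcal/mol barrier in electronic energy above the reactant at its lowest located minimum at ωB97M-V/def2-TZVP//B3LYP-D3(BJ)/def2-SVP in the gas phase. That is my starting point, and I walk from it through the kinds of energy, one at a time.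

Zero-point energy comes in, and I note a 38.7 kcal/mol barrier in electronic energy with zero-point energy above the reactant at its lowest located minimum at ωB97M-V/def2-TZVP//B3LYP-D3(BJ)/def2-SVP in the gas phase.

The enthalpy of activation is the enthalpy of the saddle point minus the enthalpy of the reactant, with zero-point and thermal energy counted in. For this saddle point I have a 39.6 kcal/mol barrier in enthalpy above the reactant at its lowest located minimum at ωB97M-V/def2-TZVP//B3LYP-D3(BJ)/def2-SVP in the gas phase.

On to free energy, with every mode harmonic: the step has a 36.4 kcal/mol barrier in free energy (harmonic, 1 atm) above the reactant at its lowest located minimum at ωB97M-V/def2-TZVP//B3LYP-D3(BJ)/def2-SVP in the gas phase. I switch the standard state and note a 36.4 kcal/mol barrier in free energy (harmonic, 1 M) above the reactant at its lowest located minimum at ωB97M-V/def2-TZVP//B3LYP-D3(BJ)/def2-SVP in the gas phase.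

I treat the low modes after Grimme, and the calculation puts down a 37.3 kcal/mol barrier in free energy (low modes after Grimme, 1 atm) above the reactant at its lowest located minimum at ωB97M-V/def2-TZVP//B3LYP-D3(BJ)/def2-SVP in the gas phase. With the other standard state I write a 37.3 kcal/mol barrier in free energy (low modes after Grimme, 1 M) above the reactant at its lowest located minimum at ωB97M-V/def2-TZVP//B3LYP-D3(BJ)/def2-SVP in the gas phase.

Now I leave the kinds of energy and hold the geometries still. What does each level give? Keeping the structures of the saddle point and of the minima on both sides as B3LYP-D3(BJ)/def2-SVP gave them, the barrier in electronic energy above the reactant at its lowest located minimum in the gas phase is 32.8 kcal/mol at B3LYP-D3(BJ)/def2-SVP, 29.9 kcal/mol at B3LYP-D3(BJ)/def2-TZVP, 41.8 kcal/mol at ωB97X-D/def2-TZVP and 42.5 kcal/mol at ωB97M-V/def2-TZVP.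

I measure two of these against the level that made the geometries. Going from B3LYP-D3(BJ)/def2-SVP to B3LYP-D3(BJ)/def2-TZVP//B3LYP-D3(BJ)/def2-SVP, in electronic energy in the gas phase, lowers the barrier, counted from the reactant at its lowest located minimum, by 2.9 kcal/mol. Going from B3LYP-D3(BJ)/def2-SVP to ωB97X-D/def2-TZVP//B3LYP-D3(BJ)/def2-SVP, in electronic energy in the gas phase, raises the barrier, counted from the reactant at its lowest located minimum, by 9.0 kcal/mol.

Where does the step lead? The step has a reaction energy in electronic energy between the minima at the two ends of the path at B3LYP-D3(BJ)/def2-SVP in the gas phase that comes to 11.7 kcal/mol. It also has a reaction energy in electronic energy between the minima at the two ends of the path at ωB97M-V/def2-TZVP//B3LYP-D3(BJ)/def2-SVP in the gas phase that comes to 15.8 kcal/mol.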